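Which bonds between the labelled atoms have to be made and which broken in `C[CH:8]=[N+:9]=[N-:7].C[C:6](C)=[CH2:5]>>C[C@@H:8]1[N:9]=[N:7][CH2:5][C:6]1(C)C`?

As drawn, from left to right, this step is a 1,3-dipolar cycloaddition of a diazo compound to an alkene.

Two bonds have to be made, C8-C6 and N7-C5, and no atom leaves a partner. C8-N9 drops to a single bond, and C6-C5 drops to a single bond. On the left, the diazo compound is diazoethane: C8 carries a methyl group and one hydrogen and is doubly bonded to N9, which bears the formal positive charge, and the end atom N7 bears the formal negative charge. The alkene is isobutene, with two methyl groups on C6 and a methylene end at C5. The right side holds one molecule, whose ring of five atoms runs C8, N9, N7, C5, C6 and carries a double bond between N9 and N7 and no formal charges. C8 is a stereocentre, drawn with one configuration.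

The two levels differ in how the energy is computed, not in the structures: the geometries are those of B3LYP-D3(BJ)/def2-SVP; the comparison is of electronic energies in the gas phase; by reaction energy is meant the difference between the separate, relaxed molecules of the two sides. This step's reaction energy reads -32.3 kcal/mol at B3LYP-D3(BJ)/def2-SVP and -38.9 kcal/mol at ωB97M-V/def2-TZVP: the reaction energy shifts by -6.6 kcal/mol. Over 719 counted steps of this class, shifts run from -7.4 kcal/mol to -4.4 kcal/mol in eight cases of ten, with a median of -5.9 kcal/mol; among those counted, this step lies inside that span. For a further step of this class, the class's rule gives that step's reaction energy at ωB97M-V/def2-TZVP as the one at B3LYP-D3(BJ)/def2-SVP less 5.9 kcal/mol, allowing 1.5 kcal/mol, as far as that span reaches from the median; what the margin covers is the shift's spread among the counted steps, not the error of either level. On this step: -32.3 kcal/mol less 5.9 kcal/mol gives -38.2 kcal/mol; the value computed at ωB97M-V/def2-TZVP is -38.9 kcal/mol; the difference, 0.7 kcal/mol, is inside the margin.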